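Bonds to make and break in `CC(=O)[CH:7]=[N+:3]=[N-:4].CC[C:6](C)=[CH2:5]>>CC[C@@:6]1(C)[C@@H:7](C(C)=O)[N:3]=[N:4][CH2:5]1`: C7-C6 and N4-C5 form, C7-N3 and C6-C5 each drop to a single bond, and no pair of atoms comes apart outright.

The step drawn here, read from left to right, is a 1,3-dipolar cycloaddition of a diazo compound to an alkene.

Two molecules on the left, one on the right. The diazo compound is `CC(=O)[CH:7]=[N+:3]=[N-:4]`, diazoacetone. Its C7 carries one hydrogen and an acetyl group, whose carbonyl carbon sits directly on C7, and C7 is double-bonded to N3. N3 has the formal plus charge; N4, the terminal nitrogen, has the formal minus charge. The alkene is `[CH2:5]=[C:6](C)CC`, with its double bond between C5 and C6. C5 is a methylene end. C6 has no hydrogen: it carries a methyl group and an ethyl group. Neither reactant has a ring.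

The product is `CC[C@:6]1(C)[CH2:5][N:4]=[N:3][C@@H:7]1C(C)=O`, a neutral molecule with one five-membered ring, running C7, N3, N4, C5, C6 and back to C7. Two of the ring atoms are nitrogens, N3 and N4, side by side and joined by a double bond, and the formal charges of the diazo group are gone. C6 and C7 are neighbouring stereocentres, and the drawing gives one specific configuration at each.

One set of geometries, optimised at B3LYP-D3(BJ)/def2-SVP, serves both levels; the energies are electronic, in the gas phase; a reaction energy is the difference between the separate, relaxed molecules of the two sides.

This step's reaction energy is -14.8 kcal/mol at B3LYP/def2-SVP and -24.4 kcal/mol at B3LYP-D3(BJ)/def2-SVP; that is a shift of -9.6 kcal/mol.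

Among the 719 steps counted for this class, the median shift is -7.8 kcal/mol and eight of ten fall between -9.7 kcal/mol and -6.3 kcal/mol; among those counted, this step lies inside that span.

As to a further step of the class, the estimate of the reaction energy at B3LYP-D3(BJ)/def2-SVP is the value at B3LYP/def2-SVP less 7.8 kcal/mol, usually to within 1.9 kcal/mol (how far that span reaches from its median); that margin is on the change of level alone.

Applied to this step, the rule turns -14.8 kcal/mol into -22.6 kcal/mol (less 7.8 kcal/mol); at B3LYP-D3(BJ)/def2-SVP the calculation gives -24.4 kcal/mol; the difference, 1.8 kcal/mol, is inside the margin.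

How often such an estimate holds was counted on some computed cases of the class; for further cases it may hold less often.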